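`[Rh+2:2]<-1<-2<-3<-4([O:3]C(C(C)(C)C)=[O:5])(<-[c]5(C)[c-]1([c]4([c]3([c]52C)C)C)C)<-[n:7]1cc(ccc1-c1cccc([cH:1]1)[NH:4]S(=O)(=O)C)Cc1cncc(C)c1`

The organic partner is a pyridine that sits on the rhodium through its ring nitrogen N7. The carbon beside N7 carries a benzene ring, and on that benzene ring C1, with its hydrogen H1, lies between the carbon joined to the pyridine and the carbon bearing the methanesulfonyl amide nitrogen with H4. Further round the pyridine, a methylene bridge leads to another pyridine with a methyl group, and the nitrogen of that ring stays off the metal. Here is the step: `[Rh+2:2]<-1<-2<-3<-4([O:3]C(C(C)(C)C)=[O:5])(<-[c]5(C)[c-]1([c]4([c]3([c]52C)C)C)C)<-[n:7]1cc(ccc1-c1cccc([cH:1]1)[NH:4]S(=O)(=O)C)Cc1cncc(C)c1>>[Rh+2:2]<-1<-2<-3<-45(<-[O:3]=C([OH:5])C(C)(C)C)(<-[c]6(C)[c]1([c]4([c-]2([c]36C)C)C)C)<-[n:7]1c(-c2[c:1]5c(ccc2)[NH:4]S(C)(=O)=O)ccc(Cc2cc(C)cnc2)c1` Arrows mark ligand atoms that lend electrons to the metal, and neighbouring carbons with arrows are held side-on as one unit. At the start Rh2 holds pentamethylcyclopentadienyl and pivalate. The pivalate sits on Rh2 through O3, and O5 is its carbonyl oxygen. As drawn, Rh2-C1 and H1-O5 form, and C1-H1 breaks. After the step, pivalic acid stays on Rh2 through O3 with the former H1 on O5, and C1 and N7 complete a ring with the metal. What happens here is a metalation of an aromatic carbon by rhodium, with the proton passed to a bound carboxylate. The drawing leaves it out, but at the start C1 is in contact with Rh2. The origin of geometries and energies is OrbMol v2 (a neural network potential).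

The forecaster had the drawing, the kind of step and a note on the starting form, and no number. The forecaster read a concerted, base-assisted metalation, in which the cationic rhodium acidified the bond to H1 while the carbonyl oxygen O5 swung in to take that hydrogen. It reasoned that the pyridine chelate had already pre-organized the start, with much of the cost of approach and of opening the carboxylate paid, and it looked for a modest barrier from this minimum. Pivalate struck it as a fairly strong base whose bulky tail left O5 alone, while the electron-rich methylated ring made the metal slightly less electrophilic and pushed the barrier up a little. It then weighed the ortho crowding at C1, which pressed the sulfonamide against the methylated ring and twisted the forming metallacycle, adding some strain. The sulfonamide nitrogen-hydrogen might hydrogen-bond to the carboxylate and stabilize the start somewhat more than the saddle, and the electron-withdrawing sulfonyl-amino group slightly acidified the bond at C1. At the saddle it pictured a metal-carbon bond almost formed, only slightly longer than in the product, and a hydrogen roughly midway in transfer, somewhat nearer carbon.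

Now the calculated path, with the atoms in the moving bonds first. Rh2-C1 moves from 2.53 Å through 2.20 Å at the transition state to 2.06 Å. The guess for Rh2-C1 in the transition state, 2.18 Å, lay 0.02 Å too short. C1-H1 is 1.09 Å in the reactant form and 1.33 Å in the transition state. On C1-H1 at the saddle point the forecaster named 1.36 Å, which is 0.03 Å too long. At the saddle point H1-O5 is 1.31 Å, in the product form 0.99 Å. At the saddle point the angle C1-H1-O5 comes to 170°. The oxygen that stays on the metal has its own track. Rh2-O3 passes from 2.06 Å through 2.11 Å in the transition state to 2.17 Å. At the saddle point the angle O3-Rh2-C1 comes to 99°, and the angle N7-Rh2-C1 moves from 76° at the transition state to 78° in the product form. Next comes the forecaster's idea about the amide nitrogen and the carboxylate. In the reactant form H4···O5 is 1.8 Å, at the transition state 2.9 Å, in the product form 3.6 Å.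

Then the energies. OrbMol v2 aims to copy ωB97M-V/def2-TZVPD, and a small network trained at this level on like steps corrected its electronic energies. The system is a cation with one charge, computed without a counterion. Electronic energies hold no zero-point energy, while a hydrogen moves in this step. Gas-phase electronic energy is meant, counted from the starting minimum. The path passes through a saddle point 13.3 kcal/mol above the start. The barrier rests on one starting conformer. The barrier is counted from the form with one free carboxylate arm, not from the chelate. The guess for the barrier, 10.0 kcal/mol, turned out 3.3 kcal/mol too low. End minus start comes to 0.7 kcal/mol, and the two count as level.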